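`CO[C@H]1[C@H](C#N)[C@H:7]2[CH:4]=[N:9][C@@H:8]1[N:1]=[N:3]2`

The bonds to make and break, by label: C7-N3 and N1-C8 have to break in `CO[C@H]1[C@H](C#N)[C@H:7]2[CH:4]=[N:9][C@@H:8]1[N:1]=[N:3]2>>CO[C@H]1[C@H](C#N)[CH:7]=[CH:4][N:9]=[CH:8]1.[N:3]#[N:1]`, and the step makes none between atoms that were apart. The step drawn here, read from left to right, is a retro-Diels-Alder loss of dinitrogen from the bicyclic adduct of an azine and an alkene. Note to self on the reactant: it is a bicycle with bridgeheads C7 and C8, each carrying one hydrogen, and three two-atom bridges run between them. One is N3-N1, drawn double, with N3 on C7 and N1 on C8. One is N9-C4, also drawn double, with C4 on C7, bearing one hydrogen, and N9 on C8. The third is a pair of saturated carbons: the one on C7 carries the cyano group, the one on C8 the methoxy group, and each has one hydrogen. Losing C7-N3 and N1-C8 frees N3 and N1 as dinitrogen, and N3-N1 rises to a triple bond. The remaining ring is six-membered, with C7, C4, N9, C8 and the two saturated carbons: C7-C4 rises to a double bond, C8-N9 rises to a double bond, N9-C4 drops to a single bond. C7, C4 and C8 now each bear one hydrogen and two ring neighbours, and N9 two ring neighbours alone. Geometries from B3LYP-D3(BJ)/def2-SVP; on them electronic energies in the gas phase, barriers from the reactant at its lowest located minimum. This step's barrier reads 9.4 kcal/mol at M06-2X/def2-TZVP and 10.6 kcal/mol at ωB97M-V/def2-TZVP, a move by +1.2 kcal/mol. The 376 steps of its class computed alike show +1.3 kcal/mol in the median for that change, eight of ten between +1.2 kcal/mol and +1.5 kcal/mol: this step lies at the lower edge of that span. What carries over to a next step computed alike is the barrier at M06-2X/def2-TZVP plus the class's median, with an allowance of 0.2 kcal/mol, as an estimate of the barrier at ωB97M-V/def2-TZVP: eight of ten or more of the counted steps lay inside. If nothing is added, this step's barrier at M06-2X/def2-TZVP is 1.2 kcal/mol off the one at ωB97M-V/def2-TZVP; adding the median gives 10.7 kcal/mol and leaves 0.1 kcal/mol: within the allowance. This step is one of the 376 steps counted.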